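Start from the drawing: `C[Si](C)(C)[N:4]=[N+:3]=[N-:8].C[C:9]#[C:6]Br>>C[Si](C)(C)[n:4]1[n:3][n:8][c:9](C)[c:6]1Br`. A trimethylsilyl group sits on N4, at one end of a chain of three nitrogens, while N8 at the other end bears no group. On the other molecule, bromine sits on C6 and a methyl group on C9. Partner A is `C[Si](C)(C)[N:4]=[N+:3]=[N-:8]`, which bears N3, N4 and N8, and partner B is `C[C:9]#[C:6]Br`, which bears C6 and C9. The step drawn here, read from left to right, is a 1,3-dipolar cycloaddition of an azide to an alkyne. Two bonds have to form, N4-C6 and N8-C9, and the product is a ring of five atoms.

Does the drawing tell whether those two bonds form evenly? The forecaster mistook N8 for the nucleophilic end of the chain, which in an azide is the substituted nitrogen, here N4. It expected N8 to meet C9, a carbon bearing only a small methyl. The forecaster reasoned that N4 and C6 would bring the silyl group and the bromine next to each other. Repulsion between those two groups should keep N4-C6 long at the transition state. N8-C9 should then be the shorter bond and the further along of the two. The forecaster judged that the bromine would give mild activation. It also thought that the repulsion would add to the barrier.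

What has to be known first is the distance across each forming bond at the saddle point. The optimised structure has lengths of 2.16 Å for N4-C6 and 2.20 Å for N8-C9 at the transition state. The forecast of 2.35 Å for N4-C6 came out 0.19 Å too long. At the carbon with the methyl group, the forecast of 2.12 Å for N8-C9 came out 0.08 Å too short, which counts as a hit.

Distances alone leave open how much of each bond is there, and a second measure is needed. How far has each bond come? The charges are IAO charges and the bond orders are of Wiberg's kind, in the IAO basis, at B3LYP-D3(BJ)/def2-SVP. The bond order of N4-C6 at the transition state, 0.29, and that of N8-C9, 0.29, are about the same. N4-C6 has made 24% of its change in bond order at the transition state, and N8-C9 has made 22% of its change in bond order. On the balance between the two, the blind forecast that N8-C9 would be further along than N4-C6 at the transition state does not hold: at the transition state, N4-C6 and N8-C9 are about equally far along. Does that balance last along the whole path, or only at this one point? Along the path N4-C6 and N8-C9 change together, and the path has a single stage.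

What of the bonds inside each partner, which lose order on the way to the ring? At the same point stand a bond order of 1.52 for N4-N3 at the transition state, a bond order of 2.10 for N3-N8 and a bond order of 2.46 for C6-C9. Where, then, does this point lie between reactant and product? On average the two forming bonds stand at 23% of their change in bond order, and this is an early transition state.

How high is the climb to reach it? Barriers are counted from the separated molecules; unless something else is named they are given in electronic energy, in the gas phase, at ωB97M-V/def2-TZVP//B3LYP-D3(BJ)/def2-SVP. The calculation gives a 23.2 kcal/mol barrier in electronic energy above the separated molecules at ωB97M-V/def2-TZVP//B3LYP-D3(BJ)/def2-SVP in the gas phase. The blind forecast of 18.0 kcal/mol for the barrier in electronic energy above the separated molecules at ωB97M-V/def2-TZVP//B3LYP-D3(BJ)/def2-SVP in the gas phase came out 5.2 kcal/mol too low.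

Where does the step end? The path closes with N4-C6 at 1.37 Å at the product end of the path and N8-C9 at 1.37 Å. For the step as a whole, the energy balance is a reaction energy of -69.7 kcal/mol in electronic energy between the separate, relaxed molecules of the two sides at ωB97M-V/def2-TZVP//B3LYP-D3(BJ)/def2-SVP in the gas phase.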